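`C[Se@:4]([CH2:1][C:6](c1ccoc1)=[CH2:5])=[O:3]`

A methyl group and a doubly bonded oxygen, O3, sit on the selenium Se4 of the reactant, and its third substituent is the methylene carbon C1, whose neighbour C6 bears a furan ring and a double bond to the terminal methylene C5: `C[Se@:4]([CH2:1][C:6](c1ccoc1)=[CH2:5])=[O:3]>>C[Se:4][O:3][CH2:5][C:6](c1ccoc1)=[CH2:1]`.

The step drawn here, read from left to right, is a [2,3]-sigmatropic rearrangement of an allylic sulfoxide or selenoxide (the Mislow-Evans type).

The reactant is an allyl methyl selenoxide with the furan ring on the central allyl carbon, joined through a ring carbon that does not touch the ring oxygen. The product is a methyl selenenate ester of an allylic alcohol. C5-O3 forms, joining the oxygen to the other end of the allyl unit, and C1-Se4 breaks. C6-C1 rises to a double bond, and C5-C6 drops to a single bond; C1 is the terminal methylene of the product. Se4-O3 drops to a single bond. Selenium is three-coordinate and drawn as a stereocentre in the reactant; in the product it is two-coordinate, bearing the methyl group and O3. At the saddle point the reacting atoms form a ring of five atoms.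

Every structure stays as optimised in the gas phase; a solvent model changes the energy alone; one level serves throughout, B3LYP-D3(BJ)/def2-SVP, and the energies are electronic; each barrier stands above the reactant at its lowest located minimum. For this step the calculation gives a barrier of 9.3 kcal/mol in the gas phase and of 13.1 kcal/mol in a conductor-like polarizable continuum model of acetonitrile, a shift of +3.8 kcal/mol with the change of medium. In the class as counted, 157 steps, the shifts centre on a median of +2.8 kcal/mol, with eight of ten inside +1.9 kcal/mol to +3.4 kcal/mol; this step is one of the counted; it lies above that span. Should a further step of the class come up, add 2.8 kcal/mol to its barrier in the gas phase to estimate the one in the conductor-like model of acetonitrile; the margin that goes with the estimate is 0.9 kcal/mol (so far does the span reach from its median); that margin is on the change of medium alone. For the step at hand, 9.3 kcal/mol plus 2.8 kcal/mol gives 12.1 kcal/mol; computed in the conductor-like model of acetonitrile, the barrier is 13.1 kcal/mol, a distance of 1.0 kcal/mol, outside the margin; without the 2.8 kcal/mol of the rule the gap is 3.8 kcal/mol. This step's gas-phase barrier is better taken from ωB97M-V/def2-TZVP, which on the same geometries gives 17.1 kcal/mol.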